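Two reactions are set side by side here, and the drawn structures show where they part. The 2-furyl member runs as `c1coc(/[CH:2]=[CH:5]/[CH:4]=[CH2:1])c1.O=C[C:6](Cl)=[CH2:9]>>O=C[C@@:6]1(Cl)[CH2:1][CH:4]=[CH:5][C@@H:2](c2ccco2)[CH2:9]1`. The ethyl member runs as `CC/[CH:2]=[CH:5]/[CH:4]=[CH2:1].O=C[C:6](Cl)=[CH2:9]>>CC[C@H:2]1[CH:5]=[CH:4][CH2:1][C@@:6](Cl)(C=O)[CH2:9]1`. Both share the dienophile `[CH2:9]=[C:6](Cl)C=O`. Its C6 carries chlorine and a formyl group, and its C9 is a methylene end. Each diene has a methylene end at C1 and its substituent at C2, with C4 and C5 between them. C1-C6 and C2-C9 are the two bonds that form, so a six-membered ring closes, and C4-C5 rises to a double bond, while C1-C4, C2-C5 and C6-C9 drop to single bonds. The varied group sits on C2 itself, an atom that gains a bond: a 2-furyl ring in one member, an ethyl group in the other.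

The forecaster reasoned that the dienophile would be strongly electron-poor and that electron flow from the diene would govern the step. It reasoned that a 2-furyl ring conjugated with the diene would act as a good donor and make C2 more nucleophilic, though it was probably mistaken about the site, since a donor on C2 chiefly makes the far end, C1, more nucleophilic. The forecaster thought that an ethyl group would be only a weak donor. The forecaster judged that the conjugation lost at C2 would cost some energy, and that electronic activation should outweigh this cost. The forecaster concluded that the 2-furyl member would have the lower barrier, and that the gap between the two would be clear.

The level is ωB97M-V/def2-TZVP//B3LYP-D3(BJ)/def2-SVP in the gas phase, the energies are given in electronic energy and a barrier is counted from the separated molecules, unless something else is named. The blind forecast that the 2-furyl member would have the lower barrier does not hold: the barrier in electronic energy above the separated molecules at ωB97M-V/def2-TZVP//B3LYP-D3(BJ)/def2-SVP in the gas phase for the ethyl member, 15.4 kcal/mol, is lower than that for the 2-furyl member, 16.7 kcal/mol. Concerning the size of the gap, the blind forecast of 2.5 kcal/mol for the gap by which the 2-furyl member would lie below the other, both barriers taken in electronic energy above the separated molecules at ωB97M-V/def2-TZVP//B3LYP-D3(BJ)/def2-SVP in the gas phase, came out 3.8 kcal/mol too large. In the calculation itself, the barrier in electronic energy above the separated molecules at ωB97M-V/def2-TZVP//B3LYP-D3(BJ)/def2-SVP in the gas phase of the 2-furyl member lies 1.3 kcal/mol above that of the ethyl member.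

The transition states come next. Bond orders are Wiberg bond orders in the IAO basis and charges are IAO charges, at B3LYP-D3(BJ)/def2-SVP. Of the two new bonds, the one at the varied group is C2-C9, and the question there is how far it has come in each member. The two members are about the same in the share of its change in bond order that C2-C9 has made, the charge on C1, the charge on C6 and the charge on C9, all at the transition state. The other new bond is C1-C6. Turning to that bond, the share of its change in bond order that C1-C6 has made at the transition state of the ethyl member, 22%, is smaller than that at the transition state of the 2-furyl member, 30%. Within the ethyl member, at the transition state of the ethyl member, C1-C6 is less advanced than C2-C9. Back on the atom that carries the varied group, the charge on C2 at the transition state of the 2-furyl member, -0.12 e, is more negative than that at the transition state of the ethyl member, -0.08 e. Placed on the path as a whole, the transition state is early in both members.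

Where the step ends, the reaction energy in electronic energy between the separate, relaxed molecules of the two sides at ωB97M-V/def2-TZVP//B3LYP-D3(BJ)/def2-SVP in the gas phase for the ethyl member, -47.3 kcal/mol, is lower than that for the 2-furyl member, -44.7 kcal/mol. For a second pair of barriers, the barrier in electronic energy above the separated molecules at B3LYP-D3(BJ)/def2-SVP in the gas phase for the 2-furyl member, 11.2 kcal/mol, is higher than that for the ethyl member, 8.6 kcal/mol.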